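What can be read off the drawing before any number is asked for? The reactant `C[C:7]1=[N:8][C:2]2(CO2)[CH2:1]1` is a ring of four atoms: C1, C2, N8 and C7. C7 bears a methyl group and is joined to N8 by a double bond. C1 is a methylene carbon. C2 is a spiro carbon and belongs at once to the four-membered ring and to an oxirane. In the product `C[C:7](/[N:8]=[C:2]1\CO1)=[CH2:1]` the four-membered ring is gone and the oxirane is still there.

Which bonds must change? C2-C1 breaks. C7-C1 rises to a double bond, C7-N8 drops to a single bond, and C2-N8 rises to a double bond. The reacting atoms form a ring of four atoms at the transition state.

What would one expect from this alone? The forecaster reasoned that the breaking bond must be largely gone ahead of any useful overlap at the two ends. It thought the methyl group on C7 should help only slightly. The forecaster judged the oxirane on C2 to be the feature that counts against the opening, because C2 would have to carry a double bond to N8 while staying in the three-membered ring. The forecaster concluded that the barrier would be raised by this, and that the transition state should come late. The forecaster pictured a single motion of stretch and rotation, so it expected no intermediate.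

Two conventions have to be known ahead of the numbers. For the energies, what follows is electronic energy at B3LYP-D3(BJ)/def2-SVP in the gas phase wherever nothing else is named, with each barrier counted from the minimum at the reactant end of the path. For the bonds, the bond orders are of Wiberg's kind, in the IAO basis.

Now the path. How does the ring stand partway up the climb, and what has that cost? The calculation gives the answer at C2-C1: at 26% of the stretch of the path in which the bonds change the electronic energy at B3LYP-D3(BJ)/def2-SVP in the gas phase is 24.6 kcal/mol above the minimum at the reactant end of the path, with C2-C1 at 1.87 Å (bond order 0.77).

Where does the top lie? According to the calculation, the transition state comes at 52% of the stretch of the path in which the bonds change. On the position: the blind forecast that the transition state would be late does not hold: judged by how far the bond changes have come, the transition state is central.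

How high is that top? The calculation gives a barrier of 33.3 kcal/mol in electronic energy above the minimum at the reactant end of the path at B3LYP-D3(BJ)/def2-SVP in the gas phase. A second level on the same geometry gives a barrier of 36.8 kcal/mol in electronic energy above the minimum at the reactant end of the path at ωB97M-V/def2-TZVP//B3LYP-D3(BJ)/def2-SVP in the gas phase. On the height: the blind forecast of 38.0 kcal/mol for the barrier in electronic energy above the minimum at the reactant end of the path at B3LYP-D3(BJ)/def2-SVP in the gas phase came out 4.7 kcal/mol too high.

What remains of the ring bond on the product side? The place to look is again C2-C1: at 98% of the stretch of the path in which the bonds change the electronic energy at B3LYP-D3(BJ)/def2-SVP in the gas phase is 17.2 kcal/mol above the minimum at the reactant end of the path, with C2-C1 at 2.47 Å (bond order 0.09).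

Does the path pause anywhere between its two ends? On its shape: the blind forecast that the path would run in one stage holds: the path runs in one stage.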